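On seeing `C/[N+:2]([CH2-:7])=[CH:9]/C.CCO[C:6]#[CH:1]>>CCO[C:6]1=[CH:1][CH2:7][N:2](C)[C@@H:9]1C`, the forecaster thought at once of the ethoxy group on C6. The step drawn here, read from left to right, is a 1,3-dipolar cycloaddition of an azomethine ylide to an alkyne. Partner A is `[CH2-:7]/[N+:2](C)=[CH:9]\C`, which bears N2, C7 and C9, and partner B is `[CH:1]#[C:6]OCC`, which bears C1 and C6.

Reading the drawing, C7 is the bare methylene end of partner A, C9 carries a methyl group, and a further methyl group sits on N2. As drawn, N2 has the positive charge and C7 the negative one. On partner B, C1 is the terminal alkyne carbon with its hydrogen, and C6 carries the ethoxy group. Two bonds form, C9-C6 and C7-C1, and they close a five-membered ring with N2 in it. C9-N2 drops to a single bond, and the product drawing shows a double bond between C6 and C1. Every atom of both partners ends up in the product.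

The forecaster reasoned that partner A would be rich in electrons and would react fastest with a partner poor in them. The ethoxy group should push electrons into the triple bond and raise the energy of its accepting orbital. That mismatch should weaken the main orbital interaction between the two. The forecaster concluded that the barrier would be noticeably higher than with an activated alkyne. It also reasoned that partner A would stay very reactive, which would keep the barrier in check.

The two new bonds were expected to be quite unequal. The forecaster mistakenly argued that C1 should carry the largest lobe of the accepting orbital, though the ethoxy group in fact puts that lobe on C6. In the forecaster's picture, C7 should be the exposed attacking end of partner A, so C7-C1 should run ahead. C9-C6 would join two substituted carbons, one with a methyl group and one with the ethoxy group. The forecaster wrongly thought the oxygen lone pair would shrink the accepting lobe on C6, when its donation makes that lobe the larger one, and predicted that C9-C6 would lag well behind. It therefore expected a clearly shorter distance for C7-C1 than for C9-C6 at the transition state. The forecaster pictured both new bonds still unfinished there and the pi systems only partly reorganised. It weighed that against the expected barrier and concluded that the transition state would be central between complex and product.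

Now to the calculation, and to the question of how high the step is. What follows is electronic energy at ωB97M-V/def2-TZVP on geometries from B3LYP-D3(BJ)/def2-SVP in the gas phase, with each barrier counted from the complex of the two partners, wherever nothing else is named. For this pair the calculation gives a barrier of 5.1 kcal/mol in electronic energy above the complex of the two partners at ωB97M-V/def2-TZVP//B3LYP-D3(BJ)/def2-SVP in the gas phase. The blind forecast of 13.0 kcal/mol for the barrier in electronic energy above the complex of the two partners at ωB97M-V/def2-TZVP//B3LYP-D3(BJ)/def2-SVP in the gas phase was 7.9 kcal/mol too high. The path runs in one stage. The step as a whole comes with a reaction energy of -91.0 kcal/mol in electronic energy between the minima at the two ends of the path at ωB97M-V/def2-TZVP//B3LYP-D3(BJ)/def2-SVP in the gas phase.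

How far apart do the reacting carbons stand at the top of the climb? The optimised structure has C9-C6 measuring 2.38 Å at the transition state. The forecast of 2.55 Å for C9-C6 was 0.17 Å too long. At the methylene end of partner A the same structure has C7-C1 measuring 2.73 Å. The forecast of 2.25 Å for C7-C1 was 0.48 Å too short. C9-C6 at the transition state, 2.38 Å, is shorter than C7-C1, 2.73 Å. The closed ring then has C9-C6 measuring 1.51 Å at the product end of the path and C7-C1 measuring 1.51 Å.

What about the orbitals of the separate partners? The calculation places the HOMO of partner A at -4.1 eV at B3LYP-D3(BJ)/def2-SVP and the LUMO of partner B at 1.3 eV at B3LYP-D3(BJ)/def2-SVP. The gap from the HOMO of partner B to the LUMO of partner A at B3LYP-D3(BJ)/def2-SVP, 6.7 eV, is larger than the gap from the HOMO of partner A to the LUMO of partner B at B3LYP-D3(BJ)/def2-SVP, 5.4 eV.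

Each partner also has to change shape on the way up. The electronic distortion energy of partner B at B3LYP-D3(BJ)/def2-SVP in the gas phase, 7.1 kcal/mol, is larger than that of partner A, 5.0 kcal/mol. Once the two distorted partners meet, the calculation has an electronic interaction energy of -13.0 kcal/mol between the two distorted partners at the transition state at B3LYP-D3(BJ)/def2-SVP in the gas phase.

Where do the electrons go? Bond orders are Wiberg bond orders in the IAO basis and charges are IAO charges, at B3LYP-D3(BJ)/def2-SVP. Partner A has given up 0.16 e of charge at the transition state, and partner B has taken up 0.16 e of charge at the transition state. The methylene end of partner A starts as C7 with a charge of -0.42 e at the reactant end of the path and arrives as C7 with a charge of -0.32 e at the transition state. The carbon with the methyl group starts as C9 with a charge of -0.17 e at the reactant end of the path and arrives as C9 with a charge of -0.13 e at the transition state. On partner B the terminal carbon appears as C1 with a charge of -0.33 e at the reactant end of the path and then as C1 with a charge of -0.39 e at the transition state. Its neighbour with the ethoxy group appears as C6 with a charge of 0.14 e at the reactant end of the path and then as C6 with a charge of 0.11 e at the transition state.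

How far have the bonds come? The calculation assigns a bond order of 0.20 for C9-C6 and a bond order of 0.17 for C7-C1. The bonds already present in the partners show a bond order of 1.32 for C9-N2, a bond order of 2.54 for C6-C1 and a bond order of 1.36 for C7-N2. C9-C6 has covered 19% of the way to its product bond order, and C7-C1 has covered 16% of the way to its product bond order. At the transition state, C9-C6 and C7-C1 are about equally far along. The two forming bonds have made 17% of their change in bond order on average at the transition state. The blind forecast that the transition state would be central does not hold: the transition state is early.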